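Take the step as drawn, and begin with the groups at its reacting atoms: `C[C:1]1=[C:9](c2ncco2)[C@@H:7]2CC[C@H:3]1[C:2]2=[O:4]>>C[C:1]1=[CH:3]CC[CH:7]=[C:9]1c1ncco1.[C-:2]#[O+:4]`. C1 carries a methyl group and C9 an oxazole ring, attached through the ring carbon that lies between its nitrogen and its oxygen; a double bond joins C1 and C9. C3 is bonded to C1 and C7 to C9, each of these two atoms bears one hydrogen, and both are bonded to the carbonyl carbon C2, which carries the oxygen O4. The step drawn here, read from left to right, is a cheletropic loss of carbon monoxide from a cyclic ketone to a diene.

What is the reactant, then? It is a bicyclic ketone. A six-membered carbon ring runs through C1, C9, C7, two methylene groups and C3. C2 links C3 and C7 across that ring, and it is part of two five-membered rings: one through C1 and C9, the other through the two methylene groups.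

Which bonds change? Two bonds break, C7-C2 and C3-C2, and no bond forms between atoms that were unbonded. C2 leaves with O4 as carbon monoxide, in which C2-O4 is a triple bond, drawn with a formal negative charge on C2 and a formal positive charge on O4. In the ring, C7-C9 rises to a double bond, C1-C3 rises to a double bond, and C9-C1 drops to a single bond.

What does the new diene bear? C1 and C9 are its inner carbons, with the methyl group and the oxazole ring, and C3 and C7 are its outer carbons, each with one hydrogen.

On geometries from B3LYP-D3(BJ)/def2-SVP throughout: electronic energies in the gas phase, with barriers from the reactant at its lowest located minimum. This step's barrier reads 37.3 kcal/mol at B3LYP/def2-SVP and 36.4 kcal/mol at B3LYP-D3(BJ)/def2-SVP, a move by -0.9 kcal/mol. Of its class 378 steps are computed alike: for them that move has a median of -1.1 kcal/mol, and eight of ten lie between -1.8 kcal/mol and -0.6 kcal/mol: this step lies inside that span. The barrier at B3LYP/def2-SVP with the class's median added came within 0.7 kcal/mol of the barrier at B3LYP-D3(BJ)/def2-SVP in eight of ten or more of these steps: allow for as much on a next step of the class. Tried on this step: 36.2 kcal/mol expected, 36.4 kcal/mol found at B3LYP-D3(BJ)/def2-SVP: off by 0.2 kcal/mol, inside the allowance.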